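I start with the drawing. Here is the 4-cyanophenyl member: `C[C:9](=[CH2:6])[CH-:1][N+:2](c1ccc(C#N)cc1)=[CH2:8]>>C[C:9]1=[CH:1][N:2](c2ccc(C#N)cc2)[CH2:8][CH2:6]1`. Here is the reactant of the 2-methoxyphenyl member: `[CH2:6]=[C:9](C)[CH-:1][N+:2](=[CH2:8])c1ccccc1OC`. Each reactant has an aryl group on N2, and N2 bears the formal positive charge. C1 bears the formal negative charge. C8 is a methylene end double-bonded to N2. C6 is the methylene end on C9, and C9 also holds a methyl group.

Now I join the two methylene ends. C8-C6 forms. C1-C9 rises to a double bond. N2-C8 drops to a single bond, and C9-C6 drops to a single bond as well. The product has a ring of five atoms, with the aryl group on its nitrogen.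

Next, the change. The aryl group is what differs, and it sits on N2. N2 stays bonded to the same three atoms. C8 takes the new bond, and C8 is bonded to N2. I therefore place the change next to a reacting atom. In one member the cyano group stands on the aryl carbon opposite the point of attachment. In the other the methoxy group stands on the aryl carbon beside it.

I have three questions. Does this change reach the barrier? Does it reach the forming bond and C8? Does it reach the end of the step?

I need energies now. The level here is ωB97M-V/def2-TZVP//B3LYP-D3(BJ)/def2-SVP in the gas phase and the kind of energy electronic energy, save where another is named; a barrier is measured from the reactant at its lowest located minimum. The 4-cyanophenyl member has a 7.8 kcal/mol barrier in electronic energy above the reactant at its lowest located minimum at ωB97M-V/def2-TZVP//B3LYP-D3(BJ)/def2-SVP in the gas phase for the 4-cyanophenyl member. The 2-methoxyphenyl member has an 8.8 kcal/mol barrier in electronic energy above the reactant at its lowest located minimum at ωB97M-V/def2-TZVP//B3LYP-D3(BJ)/def2-SVP in the gas phase for the 2-methoxyphenyl member. The barrier in electronic energy above the reactant at its lowest located minimum at ωB97M-V/def2-TZVP//B3LYP-D3(BJ)/def2-SVP in the gas phase of the 2-methoxyphenyl member lies 1.1 kcal/mol above that of the 4-cyanophenyl member.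

I turn to the two transition states. Charges are IAO charges and bond orders are Wiberg bond orders in the IAO basis, at B3LYP-D3(BJ)/def2-SVP. Where on the path does each one stand? The transition state is early in both members.

The bond to ask about now is C8-C6. How long is it in each member, and what charge sits on C6? The two members are about the same in the C8-C6 distance and the charge on C6, all at the transition state.

I move to the other end of that bond, the atom bonded to N2. The calculation puts -0.28 e on C8 at the transition state of the 4-cyanophenyl member, beside -0.26 e on C8 at the transition state of the 2-methoxyphenyl member.

Where does each member end up? The reaction energy in electronic energy between the reactant and the product, each at its lowest located minimum at ωB97M-V/def2-TZVP//B3LYP-D3(BJ)/def2-SVP in the gas phase for the 2-methoxyphenyl member, -48.1 kcal/mol, is higher than that for the 4-cyanophenyl member, -53.2 kcal/mol.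

I have one more check. What do the barriers look like with the method that made the geometries? The barrier in electronic energy above the reactant at its lowest located minimum at B3LYP-D3(BJ)/def2-SVP in the gas phase for the 2-methoxyphenyl member, 8.8 kcal/mol, is higher than that for the 4-cyanophenyl member, 7.4 kcal/mol.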